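`C[C:2](Cl)=[C:5]=O.COC(=O)OC[CH:1]=[O:6]>>COC(=O)OC[C@@H:1]1[C@:2](C)(Cl)[C:5](=O)[O:6]1`

`CC[C:2](C)=[C:5]=O.COC(=O)OC[CH:1]=[O:6]>>CC[C@:2]1(C)[C:5](=O)[O:6][C@@H:1]1COC(=O)OC`

Each of the two reactions drawn here, read from left to right, is a [2+2] cycloaddition of a ketene with a carbonyl compound to a beta-lactone.

What stays the same in the chloro member and the ethyl member is the partner that carries the carbonyl group: an aldehyde whose carbonyl carbon C1, double-bonded to O6, is attached to a methylene group, and that methylene group bears a methyl carbonate through oxygen. The other partner in each reaction is a disubstituted ketene, with C2 double-bonded to the central carbon C5, which in turn holds a doubly bonded oxygen. C2 carries a methyl group in both members. The bond changes are common to both. Two bonds form: C2-C1 joins the ketene to the aldehyde carbon, and C5-O6 joins the central ketene carbon to the aldehyde oxygen. No bond is drawn as broken; C2-C5 drops to a single bond, and C1-O6 drops to a single bond. The one group changed is the second substituent on C2: chlorine in the chloro member, an ethyl group in the ethyl member. It stands directly on C2, an atom that gains a bond. Each product is a beta-lactone, a four-membered ring of C1, C2, C5 and O6, with C5 keeping its exocyclic carbonyl oxygen, C2 holding the methyl and the changed group, and C1 holding the carbonate-bearing methylene group.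

No lower barrier is named where the two lie within 1.0 kcal/mol; the kind of energy and the medium stay the same throughout: electronic energy, in the gas phase; for either member a barrier is the height above the separated molecules; one set of geometries, from B3LYP-D3(BJ)/def2-SVP, serves both levels.

At M06-2X/def2-TZVP, the chloro member has a barrier of 25.0 kcal/mol and the ethyl member one of 25.1 kcal/mol; the gap, 0.1 kcal/mol, is too close to call.

At ωB97M-V/def2-TZVP the calculation gives 24.4 kcal/mol for the chloro member and 23.3 kcal/mol for the ethyl member; between the two lies a gap of 1.1 kcal/mol, the ethyl member being the lower.

Between M06-2X/def2-TZVP and ωB97M-V/def2-TZVP the two barriers move by -0.6 kcal/mol (the chloro member) and -1.8 kcal/mol (the ethyl member); the gap, the ethyl member's barrier less the chloro member's, goes from +0.1 kcal/mol to -1.1 kcal/mol: a move of 1.2 kcal/mol.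

Among 461 counted pairs that 357 reactions of the class form, a barrier's move has a median size of 1.0 kcal/mol, a gap's move one of 0.2 kcal/mol, and eight of ten gaps move by no more than 0.6 kcal/mol; of the 335 pairs whose gap is called at M06-2X/def2-TZVP, the order is kept at ωB97M-V/def2-TZVP by 322, turned round by none and too close to call for 13; the count holds this pair too.

For a further pair of this class, the gap at ωB97M-V/def2-TZVP is estimated as the gap at M06-2X/def2-TZVP, plus or minus 0.6 kcal/mol in eight cases of ten; against a gap's 0.2 kcal/mol, a barrier's own median move is 1.0 kcal/mol: twice as much or more; what is counted is how the change of level carries through a pair, not the error of either level.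

With 1.2 kcal/mol, the move of this pair's gap lies beyond the 0.6 kcal/mol that eight of ten keep; too close to call at M06-2X/def2-TZVP, the pair's order is called at ωB97M-V/def2-TZVP: the ethyl member has the lower barrier.

How often such an estimate holds was counted on some computed cases of the class; for further cases it may hold less often.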